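`Clc1cccc(-n2nncc2CC[C:7](c2ccccc2)=[O:5])c1.[IrH+:6]<-1<-2<-3<-45(<-[NH2:4]CC[N:3]5S(c5ccc(C)cc5)(=O)=O)<-[c]5([c-]1([c]4(C)[c]3(C)[c]52C)C)C`

Unchanged on both sides: the chlorophenyl ring, the triazole it sits on, the chain running out to C7, the phenyl ring on C7, the methylated ring on the metal and the tosyl group on N3. Here is the step, a ketone meeting an iridium hydride: `Clc1cccc(-n2nncc2CC[C:7](c2ccccc2)=[O:5])c1.[IrH+:6]<-1<-2<-3<-45(<-[NH2:4]CC[N:3]5S(c5ccc(C)cc5)(=O)=O)<-[c]5([c-]1([c]4(C)[c]3(C)[c]52C)C)C>>Clc1cccc(-n2nncc2CC[C@H:7](c2ccccc2)[OH:5])c1.[Ir+:6]<-1<-2<-3<-45([N:3](CC[NH:4]5)S(=O)(c5ccc(cc5)C)=O)<-[c]5(C)[c]1([c]4(C)[c]2(C)[c-]35C)C`

In kind, the step is a transfer of two hydrogens, one from iridium and one from nitrogen, to a carbonyl group. At the start Ir6 carries pentamethylcyclopentadienyl and a tosylated ethylenediamine. As the drawing has it, C7-H6 and O5-H4 form, and Ir6-H6 and N4-H4 break. Behind the structures and energies stands OrbMol v2, a neural network potential. The whole is neutral, as the charges drawn on the metal and on its ring cancel. The two molecules form one complex at the start and at the end. The aromatic ring on C7 points away from the ring ligand of Ir6, and the opposite arrangement was not computed.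

The forecaster saw the structures, the type of step, the method and a remark on the start, and no number. The forecaster took the hydride to be electron-rich, fed by the methylated ring, and the proton on N4 to be fairly acidic, with the tosyl group pulling density away from the far nitrogen. It pictured O5 already hydrogen-bonded to H4 and C7 within reach of H6, an organised start that needed little reorganisation. The transfer, it reasoned, was concerted but uneven, with H6 leaving first as a hydride while O5 gained charge and pulled H4 across only late. It judged that losing the conjugation of the aryl ring with the carbonyl cost a little, that the ring avoided the methyl groups at the price of any attractive contact with them, and that the distant triazole chain hardly counted. With the charge separation only partly offset by the hydrogen bond, it settled on a modest barrier. For the product it saw an unsaturated amido metal holding the alcohol through a hydrogen bond to N4, where the new carbon-hydrogen and oxygen-hydrogen bonds almost paid for the lost metal-hydrogen and nitrogen-hydrogen bonds and the amido donated into the metal, which made the step slightly uphill. At the transition state it pictured the metal-hydrogen bond stretched only a little and C7-H6 still long.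

Now the calculation. OrbMol v2 was fitted to ωB97M-V/def2-TZVPD; a small network taught at that level on like steps corrected its electronic energies. Zero-point energy is missing from the electronic energies, while a hydrogen moves in this step. Values are gas-phase electronic energy, counted from the starting form. The step faces a barrier of 22.7 kcal/mol. Only one starting conformer and arrangement of the partners was followed. The guess for the barrier, 10.0 kcal/mol, was 12.7 kcal/mol too low. The end lies 3.5 kcal/mol above the start, and that leaves 19.2 kcal/mol for the reverse step. For the end minus the start the forecast came to 3.0 kcal/mol, 0.5 kcal/mol too low.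

Where did the hydride go? At the start Ir6-H6 is 1.59 Å, at the transition state 1.93 Å. On Ir6-H6 in the transition structure the forecaster named 1.72 Å, which is 0.21 Å too short. C7-H6 moves from 1.21 Å at the transition state to 1.10 Å at the end. For C7-H6 in the transition structure the guess stood at 1.50 Å, 0.29 Å too long. The hydride still bridges metal and carbon at the saddle point, nearer to carbon, while the proton is on the move.

How far had the proton travelled? N4-H4 is 1.02 Å at the start and 1.18 Å at the transition state. No length is given for O5-H4 at the transition state, where the method is less certain. O5-H4 is 0.96 Å at the end. At the saddle point the angle N4-H4-O5 comes to 161°.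

Last, the frame around those hydrogens. O5-C7 passes from 1.22 Å through 1.34 Å at the saddle point to 1.43 Å. Ir6-N4 stands at 2.10 Å at the transition state, against 2.16 Å at the start and 1.92 Å at the end, and Ir6-N3 is 2.07 Å at the transition state, against 2.11 Å at the start and 2.06 Å at the end. Only this one step of the cycle was computed.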